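`C[Si](C)(C)[N:3]=[N+:2]=[N-:7].COC[CH:8]=[CH2:9]`

Let us take this one slowly, and you can draw along with me. The ring in which everything happens has five atoms: N3, N2 and N7 from the azide, C8 and C9 from the alkene. The azide is `C[Si](C)(C)[N:3]=[N+:2]=[N-:7]`, and you see that N3 is the nitrogen that carries the trimethylsilyl group, N2 is the middle nitrogen with the formal positive charge, and N7 is the terminal nitrogen with the formal negative charge. The alkene is `COC[CH:8]=[CH2:9]`. Here C9 is the methylene end, and C8 is the carbon that bears the methoxymethyl group.

Now look at the product, `COC[C@H:8]1[N:7]=[N:2][N:3]([Si](C)(C)C)[CH2:9]1`. What has to happen to get there? Two bonds are made between the partners. N3-C9 forms, so the silyl-bearing nitrogen ends up next to the ring methylene. N7-C8 forms, so the terminal nitrogen ends up next to the substituted carbon. C9-C8 drops to a single bond, and so does N3-N2. With these changes the five atoms are closed into a ring.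

That leaves you with three questions. Do the two new bonds change together or one after the other? Where on the path does the transition state lie? And how high is the climb?

Before you read any value you need the conventions. For the energies, the level is B3LYP-D3(BJ)/def2-SVP in the gas phase and the energies are given in electronic energy, unless something else is named; a barrier is counted from the complex of the two partners. For the bonds, bond orders are Wiberg bond orders in the IAO basis.

Start at the reactant end of the path and look at the two gaps that have to close, one at each end of the azide. The calculation gives a point there: at 4% of the stretch of the path in which the bonds change the electronic energy at B3LYP-D3(BJ)/def2-SVP in the gas phase is 11.4 kcal/mol above the complex of the two partners, with N3-C9 at 2.49 Å (bond order 0.07), N7-C8 at 2.59 Å (0.05).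

What do you look at next? Keep your eye on the same two contacts and ask about their sequence. As for that, along the path N7-C8 and N3-C9 change together. And how is the path divided? The calculation finds that along the path the bonds change in one stage.

Now for the top of the path. Where is it? According to the calculation, the transition state comes at 47% of the stretch of the path in which the bonds change. How high is it? The calculation gives a barrier of 21.3 kcal/mol in electronic energy above the complex of the two partners at B3LYP-D3(BJ)/def2-SVP in the gas phase. On the same geometries, a second treatment of the energy gives a barrier of 25.4 kcal/mol in electronic energy above the complex of the two partners at ωB97M-V/def2-TZVP//B3LYP-D3(BJ)/def2-SVP in the gas phase.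

Go over the top and on toward the product end. What is there to see in the molecule now? Look once again at the two contacts that join the nitrogen ends to the two carbons, and at the energy that goes with them. The calculation gives a point close to the end of the stretch: at 95% of the stretch of the path in which the bonds change the electronic energy at B3LYP-D3(BJ)/def2-SVP in the gas phase is -5.1 kcal/mol above the complex of the two partners, with N3-C9 at 1.60 Å (bond order 0.91), N7-C8 at 1.63 Å (0.90).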